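`COC[C@@H:5]1[CH:6]=[CH:3][C:1]1=O`

We have one bond to break on this board, C1-C5, and here is the step as drawn: `COC[C@@H:5]1[CH:6]=[CH:3][C:1]1=O>>COC/[CH:5]=[CH:6]\[CH:3]=[C:1]=O`. Let us read both sides slowly. The left side is a four-membered ring with a carbonyl group in it. Its ring atoms are C1, C3, C6 and C5. C1 bears the carbonyl oxygen, C3 and C6 share the ring double bond, and C5 is a stereocentre carrying a hydrogen and the methoxymethyl group. On the right side the ring is gone and we have an open chain. The link C1-C5 is lost, C1 now holds two double bonds, one to oxygen and one to C3, and C5 is a doubly bonded carbon with the methoxymethyl group still on it. The carbon chain runs C1, C3, C6, C5 on both sides, in that order, and the two drawings differ in the connection between its ends and in where the double bonds stand. Reading the drawing, C1-C3 rises to a double bond, C6-C5 rises to a double bond, and C3-C6 drops to a single bond.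

The step drawn here, read from left to right, is an electrocyclic ring opening of a cyclobutenone to a vinylketene.

Now we want to follow this along its path, and we fix our terms at the board. The setting, unless another is named: electronic energy, B3LYP-D3(BJ)/def2-SVP, the gas phase, with a barrier measured from the minimum at the reactant end of the path. By bond order is meant the Wiberg bond order in the IAO basis, by charge the IAO charge.

Our eye stays on C1-C5, the one bond that goes. How far along the path has it made its change? C1-C5 has made half of its change by 51% of the stretch of the path in which the bonds change. On the climb we look at C1-C5 again, and 52% into the stretch of the path in which the bonds change, the electronic energy at B3LYP-D3(BJ)/def2-SVP in the gas phase stands at 23.7 kcal/mol above the minimum at the reactant end of the path; C1-C5 is 2.07 Å long (bond order 0.48).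

Where does the transition state lie? 57% of the stretch of the path in which the bonds change lies before the transition state. How high does it stand? The calculation gives a barrier that comes to 24.0 kcal/mol above the minimum at the reactant end of the path, in electronic energy at B3LYP-D3(BJ)/def2-SVP in the gas phase. Next to that stands a barrier that comes to 27.1 kcal/mol above the minimum at the reactant end of the path, in electronic energy at ωB97M-V/def2-TZVP//B3LYP-D3(BJ)/def2-SVP in the gas phase. How far has the breaking bond come at that saddle point? At the transition state the breaking bond stands at 58% of its change in bond order; under 40% counts as early and over 60% as late, so it is central; the per cent of the stretch measures something else, the place on the way. The path has a single stage.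

Beyond the saddle point, the atoms to watch are still C1 and C5: 72% into the stretch of the path in which the bonds change, the electronic energy at B3LYP-D3(BJ)/def2-SVP in the gas phase stands at 21.8 kcal/mol above the minimum at the reactant end of the path; C1-C5 is 2.24 Å long (bond order 0.27). The path goes on beyond the point at 72% of that stretch: the energy there is still 27.5 kcal/mol above the minimum at the product end of the path. The step comes with a -5.7 kcal/mol reaction energy between the minima at the two ends of the path, in electronic energy at B3LYP-D3(BJ)/def2-SVP in the gas phase.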